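`Br[C:7]#[N+:1][O-:3].C/[N:2]=[CH:9]/CCC#N`

Start with the ring, everybody: the ring of five atoms, C7, N1, O3, C9 and N2, in which the bonds change. Trace it for yourself in the reaction as drawn: `Br[C:7]#[N+:1][O-:3].C/[N:2]=[CH:9]/CCC#N>>C[N:2]1[C:7](Br)=[N:1][O:3][C@@H:9]1CCC#N`.

The step drawn here, read from left to right, is a 1,3-dipolar cycloaddition of a nitrile oxide to an imine.

Read the left side with me. In `[O-:3][N+:1]#[C:7]Br` you have a bromine on C7, a triple bond from C7 to N1, and O3 on N1, with a formal positive charge on N1 and a formal negative charge on O3. In `C/[N:2]=[CH:9]/CCC#N` you have a methyl group on N2, a double bond from N2 to C9, and on C9 a chain of two methylene groups that ends in the cyano group.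

Now compare the right side, `C[N:2]1[C:7](Br)=[N:1][O:3][C@@H:9]1CCC#N`, and count what the ring needs. Two bonds form: C7-N2 closes one edge of the ring, and O3-C9 closes the other. C7-N1 drops to a double bond, and N2-C9 drops to a single bond. The bromine stays on C7, the methyl group stays on N2, and the chain stays on C9, which is now a stereocentre.

The drawing ends there, and the calculation takes over. For the energies, the level is B3LYP-D3(BJ)/def2-SVP in the gas phase, the energies are given in electronic energy and a barrier is counted from the complex of the two partners, unless something else is named. For the bonds, by bond order is meant the Wiberg bond order in the IAO basis.

How high is the pass? The climb comes out as a barrier of 10.4 kcal/mol above the complex of the two partners, in electronic energy at B3LYP-D3(BJ)/def2-SVP in the gas phase. Right beside it stands a barrier of 13.2 kcal/mol above the complex of the two partners, in electronic energy at ωB97M-V/def2-TZVP//B3LYP-D3(BJ)/def2-SVP in the gas phase.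

Where does the transition state lie? 19% of the stretch of the path in which the bonds change lies before the transition state. Is it early or late, judged by the bonds? Early or late is judged here by the bond orders: on average the two forming bonds have come 20% of their way at the transition state (early under 40%, late over 60%), which makes it early; the place on the way, in per cent of the stretch, is a second measure.

Now take the pair of new bonds. Do they change together or one after the other? Along the path O3-C9 lags behind C7-N2. And where does each reach the midpoint of its change? C7-N2 reaches half of its change at 30% of the stretch of the path in which the bonds change, and O3-C9 reaches half of its change at 68% of that stretch.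

You can follow this on the atoms themselves, so look at C7 and N2, and then at O3 and C9. 49% of the way along the stretch of the path in which the bonds change, the electronic energy at B3LYP-D3(BJ)/def2-SVP in the gas phase lies 7.8 kcal/mol below the complex of the two partners; C7-N2 measures 1.48 Å (bond order 0.95), O3-C9 measures 2.38 Å (0.32).

Stay with O3 and C9 for the next stop. 99% of the way along that stretch, the energy lies at -35.5 kcal/mol; C7-N2 measures 1.41 Å (bond order 1.06), O3-C9 measures 1.46 Å (0.90).

The point at 99% of that stretch is not the path's end: its energy stands 4.4 kcal/mol above the minimum at the product end of the path. The calculation gives a -39.9 kcal/mol reaction energy between the minima at the two ends of the path, in electronic energy at B3LYP-D3(BJ)/def2-SVP in the gas phase.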